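Which bonds have to be made and broken in `COC(=O)[c:6]1c(=O)o[cH:9][cH:5][cH:3]1.c1cc([CH:7]=[CH2:1])co1>>COC(=O)[C@:6]12C(=O)O[C@H:9]([CH:5]=[CH:3]1)[CH2:1][C@@H:7]2c1ccoc1`, and how high is the barrier?

As drawn, from left to right, this step is a Diels-Alder reaction of a 2-pyrone with an alkene.

Two bonds have to be made: C6-C7 and C9-C1. None has to break outright; the remaining change lies in bonds that pass between double and single.

Start with the ring molecule, `COC(=O)[c:6]1[cH:3][cH:5][cH:9]oc1=O`. Its six ring atoms are C6, C3, C5, C9, a ring oxygen and a carbonyl carbon, and those last two form the lactone link between C9 and C6. As drawn, C6-C3 and C5-C9 are the two double bonds of the diene, joined through C3-C5, with C6 and C9 as its ends. C6 carries the methyl ester group and the lactone carbonyl carbon; C9 carries one hydrogen and the ring oxygen; C3 and C5 carry one hydrogen each.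

The other molecule, `[CH2:1]=[CH:7]c1ccoc1`, is a furan ring with a vinyl group at its three position. Its double bond is C7-C1: C7 carries one hydrogen and the furan ring, and C1 is a methylene end.

C6-C7 forms between the ester-bearing end of the diene and the furan-bearing alkene carbon, and C9-C1 forms between the oxygen-bearing end and the methylene end. C7-C1, C6-C3 and C5-C9 each drop to a single bond, and C3-C5 rises to a double bond.

New in the product, `COC(=O)[C@:6]12[CH:3]=[CH:5][C@H:9]([CH2:1][C@@H:7]1c1ccoc1)OC2=O`, is a carbocycle of six atoms, C6, C7, C1, C9, C5 and C3, bridged between C6 and C9 by the lactone. C6 now bears four carbons, C9 bears one hydrogen, the ring oxygen and two carbons, C7 keeps the furan ring, and C1 is a methylene link.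

In this class two molecules meet at the saddle point; its barriers here are measured from the separated molecules, at B3LYP-D3(BJ)/def2-SVP, on that level's own geometries and harmonic frequencies, each gas ideal at 1 atm, 298.15 K. A free energy of activation holds more than the electronic barrier: the changes in zero-point energy and thermal enthalpy, and the entropy change times minus the temperature. +15.3 kcal/mol: that is the correction of this step, whose barrier is 10.0 kcal/mol in electronic energy and 25.3 kcal/mol in free energy. The entropy term alone comes to +14.6 kcal/mol: at the saddle point two molecules move as one unit, and free motion has turned into vibration. 180 of this class's steps give a median correction of +15.5 kcal/mol; their middle four fifths span +14.8 kcal/mol to +16.3 kcal/mol; the step told here lies inside that range. To estimate a further step of this class, add 15.5 kcal/mol to its electronic barrier and expect to be within 0.8 kcal/mol, as for at least four in five counted steps. Here: 25.5 kcal/mol by the sum, 25.3 kcal/mol by the calculation: 0.2 kcal/mol apart, inside the margin.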